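`CN(C)C(=O)[N-:4]/[N+:8](C)=[N:6]/C.C[C:7]#[CH:5]>>CN(C)C(=O)[N:4]1[N:8](C)[N:6](C)[C:7](C)=[CH:5]1`

`C/[N:6]=[N+:8](\C)[N-:4]c1cc(F)cc(F)c1.C[C:7]#[CH:5]>>C[N:6]1[N:8](C)[N:4](c2cc(F)cc(F)c2)[CH:5]=[C:7]1C`

The two reactions shown share their class: either one, taken from left to right as drawn, is a 1,3-dipolar cycloaddition of an azimine to an alkyne.

The alkyne is the same in both: propyne, with its methyl group on C7 and its hydrogen on C5. Beside it on the left-hand side stands a chain of three nitrogens, N4, N8 and N6. N8 is the middle atom; it carries a methyl group and the formal positive charge, and it has a double bond to N6, which carries a methyl group of its own. N4 is the end atom with the formal negative charge. The right-hand side is one molecule, a five-membered ring made of N4, N8, N6, C7 and C5, with no formal charges on it. Two bonds are new there: N6-C7 forms, and N4-C5 forms. N6-N8 drops to a single bond, and C7-C5 drops to a double bond.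

The one group that is changed sits on N4. In the dimethylcarbamoyl member, N4 carries a dimethylcarbamoyl group, bound through its carbonyl carbon. In the 3,5-difluorophenyl member, N4 carries a 3,5-difluorophenyl ring, bound through a ring carbon, with the two fluorines further off on that ring. On the left-hand side the group stands on the negatively charged end of the chain; on the right-hand side it stands on the ring nitrogen bonded to C5.

Gas phase and electronic energy are common to the four reaction energies; lower means further towards the negative; at 1.0 kcal/mol or less apart, two reaction energies are too close to call; structures are not part of the comparison: reactants and products are those optimised at B3LYP-D3(BJ)/def2-SVP for both levels; one definition serves both members: right-hand side less left-hand side, taken between the separate, relaxed molecules of the two sides.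

For the reaction energy at B3LYP/def2-SVP the calculation returns -50.7 kcal/mol for the dimethylcarbamoyl member and -59.3 kcal/mol for the 3,5-difluorophenyl member: a difference of 8.6 kcal/mol, and the 3,5-difluorophenyl member lies lower.

Taken at B3LYP-D3(BJ)/def2-SVP, the reaction energy is -59.0 kcal/mol in the dimethylcarbamoyl member's case and -66.4 kcal/mol in the 3,5-difluorophenyl member's; the difference comes to 7.4 kcal/mol, and the lower value belongs to the 3,5-difluorophenyl member.

On paper, the 3,5-difluorophenyl member's reaction forwards and the dimethylcarbamoyl member's backwards add up to an exchange, whose energy is the 3,5-difluorophenyl member's reaction energy less the dimethylcarbamoyl member's.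

The dimethylcarbamoyl member's reaction energy shifts by -8.3 kcal/mol between B3LYP/def2-SVP and B3LYP-D3(BJ)/def2-SVP; the 3,5-difluorophenyl member's shifts by -7.1 kcal/mol; the difference between the two changes by 1.2 kcal/mol, from -8.6 kcal/mol to -7.4 kcal/mol.

Within the class (590 counted pairs from 390 reactions), 0.5 kcal/mol is the median size of a difference's change, 8.0 kcal/mol that of a reaction energy's shift; in eight pairs out of ten the change is 0.9 kcal/mol or less; for the 477 pairs that can be ranked at B3LYP/def2-SVP, the ranking at B3LYP-D3(BJ)/def2-SVP is the same in 439, reversed in none and too close to call in 38; this pair was itself counted for the class.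

On a further pair from this class, estimate the difference at B3LYP-D3(BJ)/def2-SVP by the one at B3LYP/def2-SVP; eight times out of ten the two lie within 0.9 kcal/mol; of the 477 ranked pairs the ranking survives in 439; for a single reaction energy the median shift is 8.0 kcal/mol: at least twice a difference's 0.5 kcal/mol; the accuracy of either level is not what these counts test.

This pair's own difference changes by 1.2 kcal/mol between the two settings, outside the rule's 0.9 kcal/mol; and the 3,5-difluorophenyl member keeps the lower reaction energy from B3LYP/def2-SVP to B3LYP-D3(BJ)/def2-SVP.

How often such an estimate holds was counted on some computed cases of the class; for further cases it may hold less often.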